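`C[Si](C)(C)[N:9]=[N+:1]=[N-:6].N#C[C:5]#[C:4]C#N>>C[Si](C)(C)[n:9]1[n:1][n:6][c:4](C#N)[c:5]1C#N`

`C[Si](C)(C)C[N:9]=[N+:1]=[N-:6].N#C[C:5]#[C:4]C#N>>C[Si](C)(C)C[n:9]1[n:1][n:6][c:4](C#N)[c:5]1C#N`

One class holds both reactions shown: taken from left to right as drawn, either one is a 1,3-dipolar cycloaddition of an azide to an alkyne.

Same in both the trimethylsilyl member and the (trimethylsilyl)methyl member: the alkyne, with C4 and C5 as its triple-bonded carbons and a cyano group on each, and the azide chain N9, N1, N6. Left-hand side of each: two separate molecules, the azide and the alkyne. The azide is drawn with a formal plus on N1 and a formal minus on N6. Right-hand side of each: one molecule with no formal charges and a ring of five atoms, N9, N1, N6, C4, C5. Two bonds are new on the right: N9-C5 forms and N6-C4 forms. No bond between labelled atoms is gone. C5-C4 is drawn triple on the left and N1-N6 double; on the right both are ring bonds. Now the one changed group, which sits on N9 on both sides. In the trimethylsilyl member, silicon is bonded straight to N9: the group stands on an atom whose bonds change. In the (trimethylsilyl)methyl member, a methylene carbon is bonded to N9 and the silicon to that carbon, one atom further off.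

Gas phase and electronic energy are common to the four reaction energies; the structures of reactants and products were optimised once, at B3LYP-D3(BJ)/def2-SVP, and both levels use them; a reaction energy is, for both members, the difference between the separate, relaxed molecules of the two sides, left-hand side subtracted from right-hand side; reaction energies are ranked with their signs, the more negative being the lower, and not ranked at 1.0 kcal/mol or less apart.

At B3LYP-D3(BJ)/def2-SVP the trimethylsilyl member shows a reaction energy of -65.4 kcal/mol, the (trimethylsilyl)methyl member one of -74.5 kcal/mol: a difference of 9.1 kcal/mol, and the (trimethylsilyl)methyl member lies lower.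

At B3LYP-D3(BJ)/def2-TZVP, -58.7 kcal/mol is computed as the reaction energy of the trimethylsilyl member, -68.3 kcal/mol as that of the (trimethylsilyl)methyl member; the difference comes to 9.6 kcal/mol, and the lower value belongs to the (trimethylsilyl)methyl member.

The difference, the (trimethylsilyl)methyl member's reaction energy less the trimethylsilyl member's, is itself a reaction energy: that of a formal exchange, the (trimethylsilyl)methyl member's reaction run forwards and the trimethylsilyl member's run backwards.

From B3LYP-D3(BJ)/def2-SVP to B3LYP-D3(BJ)/def2-TZVP, +6.7 kcal/mol is the shift of the trimethylsilyl member's reaction energy and +6.2 kcal/mol that of the (trimethylsilyl)methyl member's; the difference was -9.1 kcal/mol and becomes -9.6 kcal/mol: a change of 0.5 kcal/mol.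

Within the class (697 counted pairs from 504 reactions), 0.5 kcal/mol is the median size of a difference's change, 8.3 kcal/mol that of a reaction energy's shift; in eight pairs out of ten the change is 0.9 kcal/mol or less; of 438 pairs with a lower member at B3LYP-D3(BJ)/def2-SVP, that member is still the lower at B3LYP-D3(BJ)/def2-TZVP in 390, the other one in none, and the call is too close in 48; this pair was itself counted for the class.

For a pair of the class that was not counted, carry the difference at B3LYP-D3(BJ)/def2-SVP over unchanged; eight times out of ten the difference at B3LYP-D3(BJ)/def2-TZVP lies within 0.9 kcal/mol of that; the ranking is kept in 390 of 438 ranked pairs; for a single reaction energy the median shift is 8.3 kcal/mol: at least twice a difference's 0.5 kcal/mol; the 0.9 kcal/mol reflects how the differences scatter, not how accurate either level is.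

For this pair the rule is off by 0.5 kcal/mol, a miss within the 0.9 kcal/mol that covers eight pairs in ten; the (trimethylsilyl)methyl member stays the lower member, at B3LYP-D3(BJ)/def2-SVP and at B3LYP-D3(BJ)/def2-TZVP.

How often such an estimate holds was counted on some computed cases of the class; for further cases it may hold less often.

On the same geometries the more reliable ωB97M-V/def2-TZVP gives reaction energies of -70.5 kcal/mol for the trimethylsilyl member and -79.8 kcal/mol for the (trimethylsilyl)methyl member.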